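Which bonds change in the step `C1CC(CC[N:5]1Cn1nc(-c2nccnc2)oc1=O)C.[CH3:3][Cl:1]>>C[C@H]1CC[N@@+:5](Cn2nc(-c3cnccn3)oc2=O)([CH3:3])CC1.[Cl-:1]`, what does its transition state look like, and how high is its barrier?

N5 is the nitrogen of a six-membered ring, and that ring bears a methyl group on one of its carbons. N5 carries three carbon substituents and no hydrogen. The substituent outside the ring is a methylene group joined to a nitrogen of a five-membered ring; this ring holds a carbonyl group and bears a second six-membered ring with two nitrogens in it. C3 carries three hydrogens and Cl1. Two bonds change: N5-C3 forms and C3-Cl1 breaks. In the product, N5 is an ammonium centre with four carbon substituents, and Cl1 stands alone as chloride. The drawing shows a displacement of halide from an alkyl halide by a tertiary amine.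

Three matters remain open. How long are N5-C3 and C3-Cl1 at the saddle? Which partner gives electrons there? How high does the barrier lie?

Take the lengths on each side of the step. The chloromethane has C3-Cl1 measuring 1.79 Å in the path's first minimum, and the product has N5-C3 measuring 1.50 Å in the path's last minimum. Between these two pictures, the saddle point has lengths of 1.94 Å for N5-C3 and 2.33 Å for C3-Cl1 at the saddle point.

Bond orders (Wiberg) and charges are from GFN2-xTB. How much of each bond is present in that same structure? The computation gives an N5-C3 bond order of 0.40 at the saddle point and a C3-Cl1 bond order of 0.52.

Now the electrons: which of the two partners supplies them? The substrate has given up charge at the saddle point, and the chloromethane has taken up charge at the saddle point.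

That leaves the height of the barrier. The coordinates and energies were produced by the neural network potential OrbMol v2. Here the zero is the complex of both partners, in gas-phase electronic energy, if nothing else is said. For this displacement at N5 and C3, the computed value is a 31.0 kcal/mol barrier. A single initial conformer stands behind the barrier. The potential mimics ωB97M-V in def2-TZVPD.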